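Bonds to make and break, read off the labels: `C[C:3]#[N+:5][CH-:8]/[C:9](C)=[N:2]/c1ccccc1F>>C[c:3]1[n:5][cH:8][c:9](C)[n:2]1-c1ccccc1F`. The step drawn here, read from left to right, is a ring closure of a C-imidoyl nitrile ylide to an imidazole. One bond has to be made, C3-N2, and none has to be broken outright. C3 is the nitrile carbon of the reactant: it carries a methyl group and is drawn triple-bonded to N5, which holds the formal plus charge. N5 is bonded to C8, a carbon with one hydrogen and the formal minus charge. C8 is bonded to C9, which carries the second methyl group and is drawn double-bonded to N2. N2 carries the aryl group, a phenyl ring with fluorine on a carbon ortho to the one bonded to N2. The new bond C3-N2 joins the two ends of this five-atom chain into a five-membered ring. In the Kekulé drawing of the product, C3-N5 is a double bond, C9-N2 drops to a single bond, and C8-C9 rises to a double bond. Both formal charges are gone in the product. The zero of every barrier is the reactant at its lowest located minimum; nothing was optimised in a solvent model: the gas-phase geometries are kept, and the energy in such a model is computed on them as they are; one level serves throughout, B3LYP-D3(BJ)/def2-SVP, and the energies are electronic. This step's barrier stands at 1.3 kcal/mol in the gas phase and at 2.0 kcal/mol in a conductor-like polarizable continuum model of toluene: the change of medium shifts the barrier by +0.7 kcal/mol. In the class as counted, 64 steps, the barrier shifts by a median of +0.5 kcal/mol, in eight of ten steps by +0.2 kcal/mol to +0.8 kcal/mol; this step belongs to those counted and lies within that span. When a further step of the class is taken up, the barrier in the gas phase plus 0.5 kcal/mol serves as the estimate of the one in the conductor-like model of toluene; the margin on that is 0.3 kcal/mol, the span's greatest distance from the median; the margin is on the shift alone, not on how true the continuum model is; more than half of the median shift is margin here (0.3 kcal/mol of 0.5 kcal/mol): the direction carries to a further step, the size much less so. On the present step 1.3 kcal/mol plus 0.5 kcal/mol comes out at 1.8 kcal/mol, beside 2.0 kcal/mol computed in the conductor-like model of toluene, so that 0.2 kcal/mol lies between the two, inside the margin; with nothing added the gap would be 0.7 kcal/mol.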